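What happens to the barrier and the transition state of the substitution `O=C(c1[c:2]([Cl:9])nccn1)N1CCN(CC1)c1n(c2c(n(Cc3cc(F)c(F)cc3)c(=O)n(C)c2n1)=O)CC#CC.CC([O-:3])C>>CC(C)[O:3][c:2]1c(C(N2CCN(c3n(c4c(n(c(=O)n(c4n3)C)Cc3ccc(c(c3)F)F)=O)CC#CC)CC2)=O)nccn1.[Cl-:9]` when the 4-fluorophenoxide `Fc1cc[c:7]([O-:3])cc1` takes the place of the isopropoxide? Each step is an attack by an anion on an aromatic carbon that bears a halogen.

Two bonds have to change: C2-O3 forms and C2-Cl9 breaks. In the substrate `C(C)#CCn1c2c(n(c(=O)n(Cc3cc(F)c(cc3)F)c2=O)C)nc1N1CCN(CC1)C(=O)c1nccn[c:2]1[Cl:9]`, C2 is the ring carbon that bears Cl9. It is bonded to a ring nitrogen and to the ring carbon that carries the amide carbonyl. Both members share this substrate and these two bonds, and the exchange lies entirely in the partner. O3 carries the negative charge in both partners. In the isopropoxide, O3 is bonded to the carbon that bears the two methyl groups; in the 4-fluorophenoxide, O3 is bonded to the ring carbon C7, opposite the carbon that bears fluorine.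

This leaves three questions. How high is the barrier in each member? How long are C2-O3 and C2-Cl9 at each transition state? What reaction energy goes with each member?

The scale is gas-phase electronic energy, from the complex of both partners, except where stated. Behind both energies and geometries stands OrbMol v2, which is a neural network potential. In the calculation, from the 4-fluorophenoxide member to the isopropoxide member the barrier goes down by 13.4 kcal/mol, from 18.1 kcal/mol to 4.7 kcal/mol. The barrier comes from one initial conformer.

The partner supplies O3, and the bond to look at next is C2-O3. C2-O3 at the transition state of the 4-fluorophenoxide member, 1.75 Å, is shorter than that bond at the transition state of the isopropoxide member, 1.97 Å.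

The other bond at C2 is C2-Cl9, which belongs to the substrate in both members. At the two saddle points, C2-Cl9 at the transition state of the 4-fluorophenoxide member, 1.80 Å, and that bond at the transition state of the isopropoxide member, 1.77 Å, are about the same.

Each product has O3 bonded to C2, with Cl9 present as chloride. O3 bears the isopropyl group in the product of the isopropoxide member and is bonded to C7 of the ring that bears fluorine in the product of the 4-fluorophenoxide member. The reaction energy between the path's two minima, where the products lie together as one complex for the isopropoxide member, -48.9 kcal/mol, is lower than that for the 4-fluorophenoxide member, -3.6 kcal/mol. The potential imitates ωB97M-V with def2-TZVPD. The energy of the saddle point was lowered by three tenths of a kcal/mol, to match DFT on steps of this kind.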